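Which bonds does the step `C/[N+:8]([CH2-:7])=[CH:3]/C.c1cncc([C:6]#[CH:4])c1>>C[N:8]1[CH2:7][C:6](c2cccnc2)=[CH:4][C@@H:3]1C` make and change, and what stands at its reacting atoms? On the left, one methyl group sits on C3 and another on N8, C7 carries two hydrogens, C4 carries one hydrogen, and C6 carries a pyridine ring, joined through the ring carbon two bonds away from the ring nitrogen. The step drawn here, read from left to right, is a 1,3-dipolar cycloaddition of an azomethine ylide to an alkyne. The ylide is a chain of three atoms, C7, N8 and C3, with a formal positive charge on N8 and a formal negative charge on C7, and C3-N8 is drawn as a double bond. The alkyne has its triple bond between C4 and C6, with C4 as the terminal carbon. The product is a neutral ring of five atoms, N8, C7, C6, C4 and C3. Two bonds form: C3-C4 and C7-C6. No link between two atoms is gone outright on the product side. C3-N8 drops to a single bond. C4-C6 is drawn as the double bond of the ring. C3 is a stereocentre in the product, bearing a hydrogen, its methyl group, N8 and C4, and it is drawn in one configuration. One set of geometries, optimised at B3LYP-D3(BJ)/def2-SVP, serves both levels; each reaction energy is taken between the separate, relaxed molecules of the two sides; all energies are electronic energies in the gas phase. At B3LYP-D3(BJ)/def2-SVP this step's reaction energy is -84.4 kcal/mol; at B3LYP-D3(BJ)/def2-TZVP it is -76.6 kcal/mol: a shift of +7.8 kcal/mol. For this class (482 counted steps), the shift has its median at +7.2 kcal/mol; +5.8 kcal/mol to +8.2 kcal/mol holds eight of ten; this step, one of those counted, lies inside that span. For a further step of this class, the estimate of the reaction energy at B3LYP-D3(BJ)/def2-TZVP is the value at B3LYP-D3(BJ)/def2-SVP plus 7.2 kcal/mol, usually to within 1.4 kcal/mol, that span's farthest reach from its median; what the margin covers is the shift's spread among the counted steps, not the error of either level. Worked on this step, -84.4 kcal/mol plus 7.2 kcal/mol makes -77.2 kcal/mol; the calculation at B3LYP-D3(BJ)/def2-TZVP has -76.6 kcal/mol, 0.6 kcal/mol away, inside the margin.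

How often such an estimate holds was counted on some computed cases of the class; for further cases it may hold less often.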